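In `C/[CH:9]=[S+:2]/[O-:5].CC(C)(C)[C:3]#[CH:1]>>CC(C)(C)[C:3]1=[CH:1][C@H:9](C)[S:2][O:5]1`, two bonds have to be made, C9-C1 and O5-C3, and none has to be broken outright.

As drawn, from left to right, this step is a 1,3-dipolar cycloaddition of a sulfine (a thiocarbonyl oxide) to an alkyne. This sulfine has two forms, and this step starts from the one with the larger group on carbon across from the oxygen; its barrier and reaction energy count from that form alone.

In the sulfine, C9 bears a methyl group and a hydrogen and is double-bonded to S2. S2 carries the formal positive charge and is bonded to O5, which carries the formal negative charge. The alkyne is terminal, with a triple bond between C1 and C3. C1, the end that bears a hydrogen, is the partner of C9; C3, which bears the tert-butyl group, is the partner of O5. In the same step C9-S2 drops to a single bond and C1-C3 drops to a double bond. The product is a neutral five-membered ring of C3, C1, C9, S2 and O5, in which S2 and O5 carry no formal charge. C1 keeps its hydrogen on the new ring double bond, and C3 joins that double bond to the ring oxygen. C9 is now a stereocentre, drawn as one configuration, with the methyl group, a hydrogen, C1 and S2 as its four substituents.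

One level serves throughout, B3LYP-D3(BJ)/def2-SVP, and the energies are electronic; a solvent model enters by single points alone, on the geometries optimised in the gas phase; each barrier stands above the separated molecules. This step has a barrier of 8.7 kcal/mol in the gas phase and one of 12.1 kcal/mol in a conductor-like polarizable continuum model of acetonitrile, a shift of +3.4 kcal/mol with the change of medium. Among the steps counted for the class, 695 in all, the shift of the barrier has +3.1 kcal/mol as its median and +1.5 kcal/mol to +4.2 kcal/mol as the span of eight in ten; this step is one of the counted; it lies within that span. Should a further step of the class come up, add 3.1 kcal/mol to its barrier in the gas phase to estimate the one in the conductor-like model of acetonitrile, the margin being 1.6 kcal/mol (so far does the span reach from its median); the margin tells how well the one medium's barrier can stand in for the other's, nothing on the continuum model's accuracy; more than half of the median shift is margin here (1.6 kcal/mol of 3.1 kcal/mol): the direction carries to a further step, the size much less so. On the present step 8.7 kcal/mol plus 3.1 kcal/mol comes out at 11.8 kcal/mol, and the calculation in the conductor-like model of acetonitrile has 12.1 kcal/mol, a distance of 0.3 kcal/mol, inside the margin; the barrier in the gas phase, left as it is, lies 3.4 kcal/mol from the value computed in the conductor-like model of acetonitrile. A basis as small as def2-SVP describes oxidised sulfur poorly. This step's gas-phase barrier is better taken from ωB97M-V/def2-TZVP, which on the same geometries gives 19.5 kcal/mol.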